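In the reaction as drawn, `CCC/C(C)=[C:3]1/[CH2:5][C:2](=O)[O:6]1>>CCCC(C)=[C:3]=[CH2:5].O=[C:2]=[O:6]`, C3 carries a double bond to an unlabelled carbon bearing a methyl and a propyl group, C5 is a methylene carbon with two hydrogens, and C2 is a carbonyl carbon. As drawn, from left to right, this step is a loss of carbon dioxide from a 4-alkylidene beta-lactone to an allene. The reactant `CCC/C(C)=[C:3]1/[CH2:5][C:2](=O)[O:6]1` holds a four-membered ring of C3, C5, C2 and O6, in which O6 is the ester oxygen, bonded to C2 and to C3. Neither C3 nor C2 bears a hydrogen. Two bonds break, C5-C2 and O6-C3, and these two share no atom. The ring atoms thereby separate into two pairs, C3 with C5 and C2 with O6. C5-C3 rises to a double bond. In the allene `[CH2:5]=[C:3]=C(C)CCC`, C3 is the central carbon and C5 the methylene end. C2-O6 also rises to a double bond. C2, with O6 and the former carbonyl oxygen as its two partners, is the carbon of `O=C=O`. Each barrier stands above the reactant at its lowest located minimum; one level serves throughout, B3LYP-D3(BJ)/def2-SVP, and the energies are electronic; a solvent model enters by single points alone, on the geometries optimised in the gas phase. For this step a barrier of 44.4 kcal/mol in the gas phase stands beside one of 41.0 kcal/mol in a conductor-like polarizable continuum model of acetonitrile: the change of medium shifts the barrier by -3.4 kcal/mol. Across the 60 steps counted in this class, the shifts centre on a median of -2.1 kcal/mol, with eight of ten inside -3.6 kcal/mol to -0.5 kcal/mol; this step, itself counted, lies within that span. When a further step of the class is taken up, take 2.1 kcal/mol off the value in the gas phase, and the result estimates that step's barrier in the conductor-like model of acetonitrile, plus or minus 1.6 kcal/mol, the farthest that the span runs from its median; the margin takes up the spread of the shift: how near a continuum model comes to a real solvent is another matter; with 1.6 kcal/mol of margin on 2.1 kcal/mol, eight cases of ten share the sign of the shift, while its size runs from -3.6 kcal/mol to -0.5 kcal/mol. Worked through for this step, 44.4 kcal/mol less 2.1 kcal/mol equals 42.3 kcal/mol; the calculation in the conductor-like model of acetonitrile gives 41.0 kcal/mol, so that 1.3 kcal/mol lies between the two, inside the margin; with nothing taken off the gap would be 3.4 kcal/mol.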